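As drawn, the diene `Cl[C:1]1=[CH:7][CH:9]=[CH:4]CC1` is a six-membered ring in which C1 bears a chlorine and C4 bears only hydrogen, with C7 and C9 lying between them. The alkene `COC(=O)[CH:6]=[CH2:5]` carries a methyl ester group on C6, while C5 is an unsubstituted methylene end. In the product `COC(=O)[C@@H:6]1[C@@:1]2(Cl)CC[C@H:4]([CH:9]=[CH:7]2)[CH2:5]1` two new bonds appear: C1-C6 forms and C4-C5 forms. C7-C9 rises to a double bond, whereas C1-C7, C9-C4 and C6-C5 each drop to a single bond. C1 ends as a bridgehead carbon with four non-hydrogen neighbours, one of them chlorine. At the saddle point the reacting atoms form a ring of six atoms, and the path treated is the endo one with the ester s-cis.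

The forecaster reasoned that the ester on C6 should speed the addition relative to a plain alkene. It reasoned that the ring already fixes the diene in its reactive arrangement, so that no conformational price would be paid. The forecaster thought that the ends of this cyclic diene would lie further apart than those of a smaller cyclic diene, and that this should add to the barrier. The chlorine and the new quaternary centre at C1 were expected to add something further. For the reaction energy, the forecaster argued that trading two pi bonds for two sigma bonds should release much energy, and that the bridgehead position and the lost conjugation of chlorine would take a small part of it back.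

A convention is needed before any height is quoted: what follows is electronic energy at ωB97M-V/def2-TZVP on geometries from B3LYP-D3(BJ)/def2-SVP in the gas phase wherever nothing else is named, with each barrier counted from the separated molecules. For this saddle point the calculation gives a 17.1 kcal/mol barrier in electronic energy above the separated molecules at ωB97M-V/def2-TZVP//B3LYP-D3(BJ)/def2-SVP in the gas phase. On the height of the step, the blind forecast of 21.0 kcal/mol for the barrier in electronic energy above the separated molecules at ωB97M-V/def2-TZVP//B3LYP-D3(BJ)/def2-SVP in the gas phase came out 3.9 kcal/mol too high. Across the whole step the computed result is a -37.7 kcal/mol reaction energy in electronic energy between the separate, relaxed molecules of the two sides at ωB97M-V/def2-TZVP//B3LYP-D3(BJ)/def2-SVP in the gas phase. The blind forecast of -34.0 kcal/mol for the reaction energy in electronic energy between the separate, relaxed molecules of the two sides at ωB97M-V/def2-TZVP//B3LYP-D3(BJ)/def2-SVP in the gas phase came out 3.7 kcal/mol too high.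

The same saddle point can be quoted with other figures: keeping the structures of the saddle point and of the minima on both sides as B3LYP-D3(BJ)/def2-SVP gave them, the barrier in electronic energy above the separated molecules in the gas phase is 9.2 kcal/mol at B3LYP-D3(BJ)/def2-SVP, 14.3 kcal/mol at B3LYP-D3(BJ)/def2-TZVP, 14.7 kcal/mol at ωB97X-D/def2-SVP, 19.1 kcal/mol at ωB97X-D/def2-TZVP and 17.1 kcal/mol at ωB97M-V/def2-TZVP. Set against the level of the geometry itself, going from B3LYP-D3(BJ)/def2-SVP to B3LYP-D3(BJ)/def2-TZVP//B3LYP-D3(BJ)/def2-SVP, in electronic energy in the gas phase, raises the barrier, counted from the separated molecules, by 5.1 kcal/mol. With the other functional in the same basis, going from B3LYP-D3(BJ)/def2-SVP to ωB97X-D/def2-SVP//B3LYP-D3(BJ)/def2-SVP, in electronic energy in the gas phase, raises the barrier, counted from the separated molecules, by 5.5 kcal/mol. When functional and basis are both exchanged, going from B3LYP-D3(BJ)/def2-SVP to ωB97X-D/def2-TZVP//B3LYP-D3(BJ)/def2-SVP, in electronic energy in the gas phase, raises the barrier, counted from the separated molecules, by 9.9 kcal/mol.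

The medium comes last. For acetonitrile, going from the gas phase to a conductor-like polarizable continuum model of acetonitrile at B3LYP-D3(BJ)/def2-SVP, in electronic energy, moves the barrier, counted from the separated molecules, by 0.1 kcal/mol, which counts as about the same, and going from the gas phase to the SMD (solvation model based on density) continuum model of acetonitrile at B3LYP-D3(BJ)/def2-SVP, in electronic energy, moves the barrier, counted from the separated molecules, by 0.4 kcal/mol, which counts as about the same. For toluene, going from the gas phase to a conductor-like polarizable continuum model of toluene at B3LYP-D3(BJ)/def2-SVP, in electronic energy, moves the barrier, counted from the separated molecules, by 0.0 kcal/mol, which counts as about the same, and going from the gas phase to the SMD (solvation model based on density) continuum model of toluene at B3LYP-D3(BJ)/def2-SVP, in electronic energy, moves the barrier, counted from the separated molecules, by 1.0 kcal/mol, which counts as about the same.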